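The bonds to be made and broken are read from the reaction as drawn, `CO/[CH:6]=[CH:5]/[CH:8]=[CH:2]/C.N#C[C:1]#[CH:9]>>CO[C@@H:6]1[CH:5]=[CH:8][C@H:2](C)[CH:9]=[C:1]1C#N`: C2-C9 and C6-C1 are made, and no bond is broken outright. As drawn, from left to right, this step is a Diels-Alder reaction with an alkyne as the dienophile. The diene `C/[CH:2]=[CH:8]/[CH:5]=[CH:6]/OC` is an open chain of four carbons, C6, C5, C8 and C2, with the double bonds C5-C6 and C2-C8 joined through the single bond C8-C5. Both double bonds are drawn trans. The two ends of the chain carry different groups: C6 bears a methoxy group and one hydrogen, and C2 bears a methyl group and one hydrogen. The inner atoms C5 and C8 each bear one hydrogen. The alkyne `[CH:9]#[C:1]C#N` has its triple bond between C9 and C1. C9 is the terminal carbon and bears one hydrogen, while C1 bears the cyano group. The new bonds pair the ends in one way: the methoxy-bearing C6 joins the cyano-bearing C1, and the methyl-bearing C2 joins the hydrogen-bearing C9. Four bonds change their order: C5-C6 and C2-C8 each drop to a single bond, C8-C5 rises to a double bond, and C9-C1 drops to a double bond. At the saddle point the reacting atoms form a ring of six atoms. The product `CO[C@@H:6]1[CH:5]=[CH:8][C@H:2](C)[CH:9]=[C:1]1C#N` holds a new six-membered carbon ring. In it C6 and C2 are saturated ring carbons and stereocentres as drawn, and the ring double bonds C8-C5 and C9-C1 stand between them on either side. Counted from the separated molecules: electronic energies, gas phase, geometries from B3LYP-D3(BJ)/def2-SVP throughout. Between B3LYP-D3(BJ)/def2-SVP and ωB97M-V/def2-TZVP this step's barrier moves by +7.4 kcal/mol: from 9.3 kcal/mol to 16.7 kcal/mol. Of its class 78 steps are computed alike: for them that move has a median of +5.5 kcal/mol, and eight of ten lie between +3.9 kcal/mol and +7.8 kcal/mol: this step lies inside that span. For a next step of this class computed alike: add the class's median to the barrier at B3LYP-D3(BJ)/def2-SVP and allow for 2.3 kcal/mol: in eight of ten or more of these steps the sum lay that near the barrier at ωB97M-V/def2-TZVP. This step's own sum, 14.8 kcal/mol, misses its barrier at ωB97M-V/def2-TZVP by 1.9 kcal/mol: within the allowance; without the median added the miss is 7.4 kcal/mol; this step is itself among the 78 steps counted.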